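How close does a forecast made from the structures alone come to the computed barrier and transition state of this reaction?

Let us begin with what the forecaster could see and what it could not. It saw the structures, the bonds that change, the level, the medium and what was asked. It saw no number of the calculation. Here is the reaction it had in front of it: `c1ccc([C:3]#[N+:7][S-:8])cc1.CC(C)(C)[C:2]#[CH:9]>>CC(C)(C)[c:2]1[s:8][n:7][c:3](-c2ccccc2)[cH:9]1`.

The step drawn here, read from left to right, is a 1,3-dipolar cycloaddition of a nitrile sulfide to an alkyne.

Partner A is `[S-:8][N+:7]#[C:3]c1ccccc1`, which bears C3, N7 and S8, and partner B is `[CH:9]#[C:2]C(C)(C)C`, which bears C2 and C9.

Take a moment with the drawing, as the forecaster did. In partner A, C3 carries the phenyl ring and is joined through N7 to S8. In partner B, C2 carries the tert-butyl group, and C9 is the terminal carbon with its hydrogen. The two bonds to form are C3-C9 and S8-C2. The product holds a five-membered ring.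

Now follow the reasoning. The forecaster reasoned that partner A should be an energetic, short-lived dipole with a small gap between its frontier orbitals. It expected a low barrier above the complex of the two partners and a strongly exothermic step. It reasoned that the phenyl group on C3 should conjugate with the dipole and should raise the barrier somewhat. For the transition state, the forecaster concluded that a reactive dipole and so exothermic a step should place it early. Both forming distances would then stay well above their final values. The forecaster reasoned that carbon-carbon bonding would be directional and that C9 would carry the larger orbital coefficient. It expected C3-C9 to be the tighter of the two distances. The forecaster expected S8-C2 to stay the longer because of the long equilibrium length of sulfur-carbon bonds and the diffuse sulfur orbitals.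

Now let us turn to the calculation, one item at a time. The path has a single stage. Before any energy, you need the convention: energies are given in electronic energy at ωB97X-D/def2-TZVP//B3LYP-D3(BJ)/def2-SVP in the gas phase and a barrier is counted from the complex of the two partners, unless something else is named. Between the two ends of the path lies a reaction energy of -78.3 kcal/mol in electronic energy between the minima at the two ends of the path at ωB97X-D/def2-TZVP//B3LYP-D3(BJ)/def2-SVP in the gas phase.

Next comes the height of the climb. The barrier in electronic energy above the complex of the two partners in the gas phase, always with the saddle point and the minima on both sides as optimised at B3LYP-D3(BJ)/def2-SVP, comes to 14.0 kcal/mol at B3LYP-D3(BJ)/def2-SVP, 15.5 kcal/mol at B3LYP/6-31G(d), 15.0 kcal/mol at B3LYP-D3(BJ)/def2-TZVP, 13.1 kcal/mol at PBE0-D3(BJ)/def2-SVP and 18.8 kcal/mol at ωB97X-D/def2-TZVP. The blind forecast of 11.0 kcal/mol for the barrier in electronic energy above the complex of the two partners at ωB97X-D/def2-TZVP//B3LYP-D3(BJ)/def2-SVP in the gas phase turned out 7.8 kcal/mol too low.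

Let us look at the geometry next, beginning with the new carbon-carbon bond. The optimised structures have C3-C9 measuring 1.44 Å at the product end of the path and C3-C9 measuring 2.25 Å at the transition state. The forecast of 2.30 Å for C3-C9 turned out 0.05 Å too long, which counts as a hit.

The sulfur end comes next. For the new sulfur-carbon bond, the optimised structures have S8-C2 measuring 1.74 Å at the product end of the path and S8-C2 measuring 2.92 Å at the transition state. The forecast of 2.65 Å for S8-C2 turned out 0.27 Å too short.

What does reaching this geometry cost? Both partners have to bend, and the electronic distortion energy of partner A at B3LYP-D3(BJ)/def2-SVP in the gas phase, 12.7 kcal/mol, is larger than that of partner B, 8.2 kcal/mol. Against that stands an electronic interaction energy of -14.3 kcal/mol between the two distorted partners at the transition state at B3LYP-D3(BJ)/def2-SVP in the gas phase. As for the frontier orbitals, the gap from the HOMO of partner A to the LUMO of partner B at B3LYP-D3(BJ)/def2-SVP, 7.1 eV, is larger than the gap from the HOMO of partner B to the LUMO of partner A at B3LYP-D3(BJ)/def2-SVP, 5.3 eV.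

That leaves the look of the transition state. The bond orders are of Wiberg's kind, in the IAO basis and the charges are IAO charges, at B3LYP-D3(BJ)/def2-SVP. Of the two forming bonds, the bond order of C3-C9 at the transition state, 0.25, is larger than that of S8-C2, 0.18. The two drawn triple bonds show a C3-N7 bond order of 2.15 at the transition state and a C9-C2 bond order of 2.62. The partners carry a net charge of 0.01 e on partner A at the transition state and a net charge of -0.01 e on partner B at the transition state. C3-C9 stands at 20% of its change in bond order at the transition state, and S8-C2 stands at 16% of its change in bond order. On average the two forming bonds stand at 18% of their change in bond order. The blind forecast that the transition state would be early holds: this is an early transition state.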